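What becomes of this chlorine-bearing cation when its two ends meet, and what should I allow for on its barrier?

Let us begin with the groups on and beside the reacting atoms in `C[C+]([CH:8]=[CH2:6])/[CH:5]=[CH:1]/Cl>>CC1=[CH:5][C@@H:1](Cl)[CH2:6][CH+:8]1`. C1 carries a chlorine and one hydrogen, and C6 is a methylene end with two hydrogens and no other group. C5 and C8 carry one hydrogen each, and both are bonded to the same unlabelled carbon, which bears a methyl group and the formal positive charge.

As drawn, from left to right, this step is a 4 pi electrocyclic ring closure of a pentadienyl cation.

Now trace the chain from one end. C6 is double-bonded to C8, C8 is bonded to the central carbon, that carbon is bonded to C5, and C5 is double-bonded to C1. That makes five carbons in a row, with the chlorine on C1 and hydrogens alone on C6. Across the double bond between C5 and C1, the chlorine lies trans to the central carbon as drawn.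

The two ends of this chain join, and the new bond C6-C1 forms. C6-C8 drops to a single bond, and C5-C1 drops to a single bond. The product `CC1=[CH:5][C@@H:1](Cl)[CH2:6][CH+:8]1` has a new five-membered ring of carbons, made up of C1, C5, C6, C8 and the methyl-bearing carbon. C1 is now a stereocentre bearing chlorine and hydrogen, and C6 is a ring methylene. C5 now carries the ring's double bond, to the methyl-bearing carbon, and the formal positive charge stands on C8.

On geometries from B3LYP-D3(BJ)/def2-SVP throughout: electronic energies in the gas phase, with barriers from the reactant at its lowest located minimum.

0.0 kcal/mol: by so much this step's barrier moves from B3LYP-D3(BJ)/def2-SVP, 14.4 kcal/mol, to B3LYP-D3(BJ)/def2-TZVP, 14.4 kcal/mol.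

Of its class 188 steps are computed alike: for them that move has a median of 0.0 kcal/mol, and eight of ten lie between -0.8 kcal/mol and +0.4 kcal/mol: this step lies inside that span.

The class's median move, 0.0 kcal/mol, is small: what counts on a next step of this class computed alike is the allowance: the barrier at B3LYP-D3(BJ)/def2-SVP with the median added came within 0.8 kcal/mol of the barrier at B3LYP-D3(BJ)/def2-TZVP in eight of ten or more of these steps.

For this step the sum is 14.4 kcal/mol and the barrier at B3LYP-D3(BJ)/def2-TZVP 14.4 kcal/mol: 0.0 kcal/mol apart, within the allowance; with nothing added the two barriers lie 0.0 kcal/mol apart; this step is itself among the 188 steps counted.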